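Start with the bonds in this step, `OC[c:9]1nc[cH:6][n:2][n:5]1.Clc1ccc(C[C:4]#[CH:7])cc1>>OC[c:9]1nc[cH:6][c:4](Cc2ccc(Cl)cc2)[cH:7]1.[N:2]#[N:5]`: C9-C7 and C6-C4 form, and C9-N5 and N2-C6 break. What does that mean for the molecules you see? Take the ring of `OC[c:9]1nc[cH:6][n:2][n:5]1`. It has six atoms, three of them nitrogen, with N2 bonded to N5 and a hydroxymethyl group on C9. Going round the ring either way, C9 and C6 are three bonds apart. Now take `[CH:7]#[C:4]Cc1ccc(Cl)cc1`. C7 is the alkyne carbon that carries a hydrogen, and C4 is the alkyne carbon that carries a methylene group leading to the chlorinated benzene ring. C7 joins C9 and C4 joins C6, so a new ring closes across the old one. Then N2 and N5 leave as `N#N`. What remains is `OC[c:9]1[cH:7][c:4](Cc2ccc(Cl)cc2)[cH:6]cn1`, a six-membered ring with one nitrogen, in which C7 and C4 are now ring atoms.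

Where does the calculation stand? The saddle point and the minima on both sides were optimised at B3LYP-D3(BJ)/def2-SVP in the gas phase, and every other level you will meet is a single point on those geometries. The step drawn here, read from left to right, is a Diels-Alder reaction of a triazine or pyridazine with an alkyne in which dinitrogen leaves in the same kinetic step. From the saddle point the path followed at this level leads down to the aromatic ring and dinitrogen; at the bicyclic adduct's geometry, far below the saddle point, it crosses a nearly flat shelf, falling only a little, without stopping at a minimum: on this path cycloaddition and loss of dinitrogen are one step.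

So what is open? How high is the barrier on these geometries, and how far does that number differ from level to level? For what comes, energies are given in electronic energy at B3LYP-D3(BJ)/def2-SVP in the gas phase and a barrier is counted from the separated molecules, unless something else is named.

Take the shifts one at a time, beginning with the geometry's own level. At B3LYP-D3(BJ)/def2-SVP, in electronic energy, the D3(BJ) dispersion term lowers the barrier, counted from the separated molecules, by 11.5 kcal/mol. What about a different functional with a different basis set? With B3LYP-D3(BJ)/def2-SVP as the reference, M06-2X/6-31G(d)//B3LYP-D3(BJ)/def2-SVP moves the barrier, counted from the separated molecules, by no more than 0.1 kcal/mol, in electronic energy in the gas phase: the two values count as about the same. And one more pair of functional and basis set? With B3LYP-D3(BJ)/def2-SVP as the reference, PBE0-D3(BJ)/def2-TZVP//B3LYP-D3(BJ)/def2-SVP moves the barrier, counted from the separated molecules, by no more than 0.5 kcal/mol, in electronic energy in the gas phase: the two values count as about the same.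

Now you can have the barriers themselves, in that same order of levels. With the saddle point and the minima on both sides kept as optimised at B3LYP-D3(BJ)/def2-SVP, the barrier in electronic energy above the separated molecules in the gas phase comes to 15.3 kcal/mol at B3LYP-D3(BJ)/def2-SVP, 26.8 kcal/mol at B3LYP/def2-SVP, 15.4 kcal/mol at M06-2X/6-31G(d) and 15.8 kcal/mol at PBE0-D3(BJ)/def2-TZVP.

What about the reaction energies, in the same order? The calculation gives the step a -99.4 kcal/mol reaction energy at B3LYP-D3(BJ)/def2-SVP in the gas phase, in electronic energy, between the separate, relaxed molecules of the two sides. Next in the order stands a -95.4 kcal/mol reaction energy at B3LYP/def2-SVP//B3LYP-D3(BJ)/def2-SVP in the gas phase, in electronic energy, between the separate, relaxed molecules of the two sides. Then comes a -100.9 kcal/mol reaction energy at M06-2X/6-31G(d)//B3LYP-D3(BJ)/def2-SVP in the gas phase, in electronic energy, between the separate, relaxed molecules of the two sides. The last of the four is a -99.6 kcal/mol reaction energy at PBE0-D3(BJ)/def2-TZVP//B3LYP-D3(BJ)/def2-SVP in the gas phase, in electronic energy, between the separate, relaxed molecules of the two sides.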